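The structures as drawn, `C[C:3](=[CH2:5])[C:9](F)=[CH2:7].c1cncc(C[CH:6]=[O:1])c1>>C[C:3]1=[C:9](F)[CH2:7][C@@H:6](Cc2cccnc2)[O:1][CH2:5]1`, place a methyl group on C3 and a fluorine on C9, the two inner carbons of the chain that ends in the methylene carbons C5 and C7. In the aldehyde, C6 is doubly bonded to O1 and joined through a methylene group to a pyridine ring. The step drawn here, read from left to right, is a hetero-Diels-Alder reaction of a diene with a heterodienophile. Two bonds form, C7-C6 and C5-O1, and the product carries a six-membered ring that holds O1. C9-C3 rises to a double bond. C7-C9 drops to a single bond, C3-C5 drops to a single bond, and C6-O1 drops to a single bond. The transition state considered here is endo, and its reacting atoms form a ring of six.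

From the structures alone, the forecaster reasoned that aldehydes were poorer partners than activated alkenes. The forecaster thought that the carbonyl pi bond was strong and that its polarisation would help only a little. The forecaster argued that this aldehyde had no strong group to lower its acceptor orbital. The forecaster judged that neither the methyl group nor the fluorine would change the picture of a neutral step. One would then expect a barrier above that of an all-carbon case. The forecaster reasoned that two new sigma bonds would pay for one carbon-oxygen pi bond and one carbon-carbon pi bond. The forecaster concluded that the step would release energy and that the gain would be smaller than in the all-carbon version.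

Unless something else is named, barriers are counted from the separated molecules and given in electronic energy, in the gas phase, at ωB97M-V/def2-TZVP//B3LYP-D3(BJ)/def2-SVP. The calculation gives a 22.3 kcal/mol barrier in electronic energy above the separated molecules at ωB97M-V/def2-TZVP//B3LYP-D3(BJ)/def2-SVP in the gas phase. Concerning the height of the climb, the blind forecast of 28.0 kcal/mol for the barrier in electronic energy above the separated molecules at ωB97M-V/def2-TZVP//B3LYP-D3(BJ)/def2-SVP in the gas phase proved 5.7 kcal/mol too high.

Level after level on the same structures (the saddle point and the minima on both sides, from B3LYP-D3(BJ)/def2-SVP), the barrier in electronic energy above the separated molecules in the gas phase reads 15.1 kcal/mol at B3LYP-D3(BJ)/def2-SVP, 14.0 kcal/mol at B3LYP-D3(BJ)/6-31G(d), 20.5 kcal/mol at B3LYP-D3(BJ)/def2-TZVP, 18.2 kcal/mol at M06-2X/6-31G(d) and 22.3 kcal/mol at ωB97M-V/def2-TZVP. Three shifts start from the level of the geometries. The first keeps the functional: from B3LYP-D3(BJ)/def2-SVP to B3LYP-D3(BJ)/6-31G(d)//B3LYP-D3(BJ)/def2-SVP the barrier, counted from the separated molecules, falls by 1.1 kcal/mol; both barriers are in electronic energy in the gas phase. The second keeps it too: from B3LYP-D3(BJ)/def2-SVP to B3LYP-D3(BJ)/def2-TZVP//B3LYP-D3(BJ)/def2-SVP the barrier, counted from the separated molecules, rises by 5.4 kcal/mol; both barriers are in electronic energy in the gas phase. The third changes it: from B3LYP-D3(BJ)/def2-SVP to M06-2X/6-31G(d)//B3LYP-D3(BJ)/def2-SVP the barrier, counted from the separated molecules, rises by 3.1 kcal/mol; both barriers are in electronic energy in the gas phase.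

The step ends in a reaction energy that comes to -17.8 kcal/mol in electronic energy between the minima at the two ends of the path at B3LYP-D3(BJ)/def2-SVP in the gas phase. It also shows a reaction energy that comes to -18.9 kcal/mol in electronic energy between the minima at the two ends of the path at ωB97M-V/def2-TZVP//B3LYP-D3(BJ)/def2-SVP in the gas phase. It yields a reaction energy that comes to -29.6 kcal/mol in electronic energy between the separate, relaxed molecules of the two sides at ωB97M-V/def2-TZVP//B3LYP-D3(BJ)/def2-SVP in the gas phase. The blind forecast of -18.0 kcal/mol for the reaction energy in electronic energy between the separate, relaxed molecules of the two sides at ωB97M-V/def2-TZVP//B3LYP-D3(BJ)/def2-SVP in the gas phase proved 11.6 kcal/mol too high.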